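`COC(OC)[C:7](/[CH:4]=[N:1]/C)=[C:5](C)[CH3:8]>>COC(OC)/[C:7](=[CH:4]/[NH:1]C)[C:5](C)=[CH2:8]`

`C/[N:1]=[CH:4]/[C:7](C1CCC1)=[C:5](C)[CH3:8]>>C[NH:1]/[CH:4]=[C:7](/C1CCC1)[C:5](C)=[CH2:8]`

The two reactions drawn here belong to one class: read from left to right, each is a [1,5] sigmatropic shift of hydrogen from a methyl group, cis to the imine carbon and facing the lone pair of nitrogen, to the nitrogen of a 1-azadiene, giving a dienamine.

The single change between the two structures is the group on C7. In the dimethoxymethyl member, drawn first, that group is a carbon bearing one hydrogen and two methoxy groups. In the cyclobutyl member, drawn second, it is a four-membered ring of carbon atoms, joined through one ring carbon. The rest of the drawing is common to both. Each reactant is an imine in which N1 bears a methyl group and C4 bears one hydrogen and is joined to C7; C7 stands in a double bond to C5, and C5 carries two methyl groups, one of them C8. In both reactions H8-N1 forms and H8-C8 breaks. Along the chain, C4-N1 drops to a single bond, C7-C4 rises to a double bond, C5-C7 drops to a single bond and C8-C5 rises to a double bond. The varied group sits on C7, the central atom of the five-atom chain N1, C4, C7, C5, C8. No bond to C7 forms or breaks; C7 is next to C4 and C5, and two bonds from N1 and from C8. In each product, N1 bears the former H8 and its methyl group, and C8 is a methylene end on C5.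

For either member a barrier is the height above the reactant at its lowest located minimum; gaps of 1.0 kcal/mol or less are left uncalled; both levels use one set of geometries, optimised at B3LYP-D3(BJ)/def2-SVP; all barriers here are electronic energies in the gas phase.

At B3LYP-D3(BJ)/def2-SVP the barrier is 24.2 kcal/mol for the dimethoxymethyl member and 23.8 kcal/mol for the cyclobutyl member: 0.4 kcal/mol apart, and so too close to call.

The dimethoxymethyl member comes to a barrier of 26.7 kcal/mol at B3LYP-D3(BJ)/def2-TZVP, the cyclobutyl member to one of 25.4 kcal/mol, a gap of 1.3 kcal/mol with the cyclobutyl member as the lower.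

The change from B3LYP-D3(BJ)/def2-SVP to B3LYP-D3(BJ)/def2-TZVP moves the dimethoxymethyl member's barrier by +2.5 kcal/mol and the cyclobutyl member's by +1.6 kcal/mol; with its sign, as the cyclobutyl member's barrier less the dimethoxymethyl member's, the gap reads -0.4 kcal/mol and then -1.3 kcal/mol: a move of 0.9 kcal/mol.

Among 97 counted pairs that 87 reactions of the class form, a barrier's move has a median size of 1.7 kcal/mol, a gap's move one of 0.3 kcal/mol, and eight of ten gaps move by no more than 0.9 kcal/mol; of the 61 pairs whose gap is called at B3LYP-D3(BJ)/def2-SVP, the order at B3LYP-D3(BJ)/def2-TZVP is the same in 56, the reverse in none and too close to call in 5; the count takes in this pair too.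

If a further pair of this class is in question, the gap at B3LYP-D3(BJ)/def2-SVP carries over to B3LYP-D3(BJ)/def2-TZVP as it is, within 0.9 kcal/mol in eight cases of ten; a barrier by itself moves by 1.7 kcal/mol in the median, at least twice as far as a gap (0.3 kcal/mol); how true either level is lies outside these numbers.

For this pair the gap's move is 0.9 kcal/mol: within the 0.9 kcal/mol that covers eight cases of ten; and an order that cannot be called at B3LYP-D3(BJ)/def2-SVP is called at B3LYP-D3(BJ)/def2-TZVP: the lower barrier is the cyclobutyl member's.

How often such an estimate holds was counted on some computed cases of the class; for further cases it may hold less often.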